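Start with the drawings. Both dienes are five-membered rings with two carbon-carbon double bonds and one methylene carbon: `Cl[C:2]1=[CH:1][CH:7]=[CH:9]C1` has a chlorine on C2, and `C[C:2]1=[CH:1][CH:7]=[CH:9]C1` has a methyl group on that same carbon. C9, the other end of the diene, carries a hydrogen. The partner in both reactions is `CC(=O)OC[CH:5]=[O:4]`, an aldehyde whose carbonyl carbon C5 bears an acetoxymethyl group and whose oxygen is O4. The chloro reaction as drawn is `Cl[C:2]1=[CH:1][CH:7]=[CH:9]C1.CC(=O)OC[CH:5]=[O:4]>>CC(=O)OC[C@H:5]1[C@H:9]2C[C@:2](Cl)([CH:1]=[CH:7]2)[O:4]1`, and the methyl reaction differs from it in that one group.

C9-C5 forms and C2-O4 forms. In the same step C5-O4 drops to a single bond, C1-C2 drops to a single bond, C9-C7 drops to a single bond, and C7-C1 rises to a double bond. So the group that was changed sits on an atom that gains a bond, right where the oxygen arrives. In both members the reacting atoms form a ring of six atoms at the transition state, and the approach is exo.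

The forecaster reasoned that electron density would flow from the ring into the aldehyde. It expected positive character to gather on C2 as the oxygen came in. The forecaster reasoned that methyl would feed electrons into the ring and help C2 carry that charge. It thought that chlorine would pull density out of the ring and leave C2 less able to take the charge. The forecaster expected the methyl member to have the lower barrier, and it guessed a size for the gap to the chloro member.

Unless something else is named, barriers are counted from the separated molecules and given in electronic energy, in the gas phase, at ωB97M-V/def2-TZVP//B3LYP-D3(BJ)/def2-SVP. The blind forecast that the methyl member would have the lower barrier holds: the barrier in electronic energy above the separated molecules at ωB97M-V/def2-TZVP//B3LYP-D3(BJ)/def2-SVP in the gas phase for the chloro member, 19.3 kcal/mol, is higher than that for the methyl member, 16.5 kcal/mol. On the size of the gap, the blind forecast of 2.5 kcal/mol for the gap by which the methyl member would lie below the other, both barriers taken in electronic energy above the separated molecules at ωB97M-V/def2-TZVP//B3LYP-D3(BJ)/def2-SVP in the gas phase, came out 0.3 kcal/mol too small, which counts as a hit. Set side by side, the barrier in electronic energy above the separated molecules at ωB97M-V/def2-TZVP//B3LYP-D3(BJ)/def2-SVP in the gas phase of the chloro member lies 2.8 kcal/mol above that of the methyl member.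

Now the transition states, one bond at a time. The change sits on C2. The next bond to ask about is C2-O4, the one that closes on that carbon. Bond orders are Wiberg bond orders in the IAO basis, at B3LYP-D3(BJ)/def2-SVP. At the transition state of the chloro member, C2-O4 is less advanced than C9-C5. Turning to the methyl group on C2, C9-C5 is further along than C2-O4 at the transition state of the methyl member. Then come the lengths of the two new bonds and how evenly they change: the two members are about the same in the C9-C5 distance, the C2-O4 distance, the mean share of their change in bond order that the two forming bonds have made and the synchronicity, all at the transition state. As for the place of the saddle point along the path, the transition state is central in both members.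

The end of the step comes next. The chloro member shows a reaction energy of -14.3 kcal/mol in electronic energy between the separate, relaxed molecules of the two sides at ωB97M-V/def2-TZVP//B3LYP-D3(BJ)/def2-SVP in the gas phase for the chloro member. The methyl member shows a reaction energy of -15.3 kcal/mol in electronic energy between the separate, relaxed molecules of the two sides at ωB97M-V/def2-TZVP//B3LYP-D3(BJ)/def2-SVP in the gas phase for the methyl member. With the method that built the geometries, the barrier in electronic energy above the separated molecules at B3LYP-D3(BJ)/def2-SVP in the gas phase for the chloro member, 15.5 kcal/mol, is higher than that for the methyl member, 12.8 kcal/mol.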